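In the drawn reactant `C[C:7](=[CH:8][CH-:10][N+:1](c1ccc([N+](=O)[O-])cc1)=[CH2:6])[CH3:5]`, N1 carries three groups: the methylene end C6, the chain carbon C10 and a 4-nitrophenyl ring. The chain runs from C10 through C8 to C7, and C7 bears two methyl groups, one of them C5 with its hydrogen H5. The step as drawn is `C[C:7](=[CH:8][CH-:10][N+:1](c1ccc([N+](=O)[O-])cc1)=[CH2:6])[CH3:5]>>C[C:7](/[CH:8]=[CH:10]\[N:1](c1ccc([N+](=O)[O-])cc1)[CH3:6])=[CH2:5]`. H5-C5 breaks and H5-C6 forms: H5 passes from the methyl group on C7 to the methylene end on N1. Along the path, C7-C8 drops to a single bond, N1-C6 drops to a single bond, and C5-C7 and C8-C10 each rise to a double bond. The second member starts from `[CH2:6]=[N+:1]([CH-:10][CH:8]=[C:7](C)[CH3:5])c1ccccc1Cl`, which has a 2-chlorophenyl ring on N1. That ring is the one change in the pair. It sits on N1, an atom that neither gains nor loses a bond to H5, and N1 stands next to C6, the carbon that receives the hydrogen. C5 lies at the other end of the chain. Two questions arise from this. How high is the barrier in each member, and do the two transition states differ in the bonds to H5?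

Energies are given in electronic energy at ωB97M-V/def2-TZVP//B3LYP-D3(BJ)/def2-SVP in the gas phase and a barrier is counted from the reactant at its lowest located minimum, unless something else is named. For this transfer of H5, going from the 4-nitrophenyl member to the 2-chlorophenyl member raises the barrier in electronic energy above the reactant at its lowest located minimum at ωB97M-V/def2-TZVP//B3LYP-D3(BJ)/def2-SVP in the gas phase by 1.5 kcal/mol, from 5.6 kcal/mol to 7.1 kcal/mol.

The transition states come next. The bond orders are of Wiberg's kind, in the IAO basis and the charges are IAO charges, at B3LYP-D3(BJ)/def2-SVP. The aryl group sits beside C6, and the bond to ask about to begin with is H5-C6; then comes H5-C5. How do the two compare within each member? In the optimised structures, at the transition state of the 4-nitrophenyl member, H5-C5 and H5-C6 are about equally far along. Likewise, at the transition state of the 2-chlorophenyl member, H5-C5 and H5-C6 are about equally far along. And where does the saddle point lie on the path? The calculation places it as follows: the transition state is early in both members. Set beside each other, the two members are about the same in the mean share of their change in bond order that the two forming and breaking bonds have made, the charge on H5, the charge on C5, the charge on C6 and the synchronicity, all at the transition state.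

Where does the step end? The products are `[CH2:5]=[C:7](C)/[CH:8]=[CH:10]\[N:1]([CH3:6])c1ccc([N+](=O)[O-])cc1` and `[CH2:5]=[C:7](C)/[CH:8]=[CH:10]\[N:1]([CH3:6])c1ccccc1Cl`: in each, N1 carries a methyl group, C6, and the formal charges on N1 and C10 of the reactant are gone. For these two end points, the reaction energy in electronic energy between the reactant and the product, each at its lowest located minimum at ωB97M-V/def2-TZVP//B3LYP-D3(BJ)/def2-SVP in the gas phase for the 4-nitrophenyl member, -33.2 kcal/mol, is lower than that for the 2-chlorophenyl member, -28.8 kcal/mol.

The optimisation of the geometries comes with its own pair of barriers, and the barrier in electronic energy above the reactant at its lowest located minimum at B3LYP-D3(BJ)/def2-SVP in the gas phase for the 4-nitrophenyl member, 3.6 kcal/mol, is lower than that for the 2-chlorophenyl member, 5.1 kcal/mol.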